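`CCCC(C)(C)[C:5]#[CH:9].C[S:2][OH:3]>>CCCC(C)(C)[C:5](=[CH2:9])[S@:2](C)=[O:3]`

`CC(C)(c1cccc(Cl)c1)[C:5]#[CH:9].C[S:2][OH:3]>>CC(C)(c1cccc(Cl)c1)[C:5](=[CH2:9])[S@@:2](C)=[O:3]`

Taken from left to right as drawn, the one reaction is a syn addition of a sulfenic acid to an alkyne over five centres, giving the vinyl sulfoxide and so is the other.

Both the propyl member and the 3-chlorophenyl member have the same sulfenic acid as one reactant and a terminal alkyne as the other, and in each alkyne the triple bond joins C5 to C9. On the left-hand side of each reaction stand these two separate molecules: in the alkyne, C9 carries one hydrogen and C5 is bonded to a quaternary carbon; in the sulfenic acid, S2 carries a methyl group and is singly bonded to O3, which carries H3. On the right-hand side stands one molecule, a vinyl sulfoxide, in which C5 bears S2 and C9 is a methylene end carrying the former H3 and its original hydrogen. Two bonds are new, C9-H3 and C5-S2, and one is gone, O3-H3. The link between C9 and C5 is drawn as a double bond, as is the link between sulfur and oxygen. The one group that is changed is the third substituent on the quaternary carbon, beside its two methyl groups: a propyl group in the propyl member, a 3-chlorophenyl group in the 3-chlorophenyl member. On each side of each reaction, that group stands further off from the atoms whose bonds change: the quaternary carbon lies between it and C5.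

The four reaction energies are computed at B3LYP-D3(BJ)/def2-SVP for the gas phase; reactants and products keep the structures optimised at B3LYP-D3(BJ)/def2-SVP, where their harmonic frequencies are computed as well; lower means more negative or less positive, and a lower member is named only where the two differ by more than 1.0 kcal/mol; right-hand side less left-hand side, taken between the separate, relaxed molecules of the two sides: that is either member's reaction energy; the conditions behind a free energy are an ideal gas at 1 atm for each molecule, and 298.15 K; a product that is one molecule has less free motion than the two reactants had, and only the free energy counts that loss of entropy. In electronic energy, -25.1 kcal/mol is computed as the reaction energy of the propyl member, -27.6 kcal/mol as that of the 3-chlorophenyl member; the two differ by 2.5 kcal/mol, with the 3-chlorophenyl member the lower. Taken in free energy, the reaction energy is -9.1 kcal/mol in the propyl member's case and -10.7 kcal/mol in the 3-chlorophenyl member's; the difference comes to 1.6 kcal/mol, and the lower value belongs to the 3-chlorophenyl member. Run the 3-chlorophenyl member's reaction forwards and the propyl member's backwards, on paper: the energy of that exchange is the 3-chlorophenyl member's reaction energy less the propyl member's. On going from electronic energy to free energy the reaction energy of the propyl member shifts by +16.0 kcal/mol, the one of the 3-chlorophenyl member by +16.9 kcal/mol; the difference between the two changes by 0.9 kcal/mol, from -2.5 kcal/mol to -1.6 kcal/mol. Within the class (217 counted pairs from 172 reactions), the median sizes are 14.9 kcal/mol for the shift of a reaction energy and 0.4 kcal/mol for the change of a difference; in eight pairs out of ten the change stays at 0.8 kcal/mol or less; ranking is possible in electronic energy for 144 pairs: in free energy the ranking comes out the same in 135, opposite in none, too close to call in 9; that count includes this pair. If a further pair from the class is to be judged, carry the difference in electronic energy over unchanged; eight times out of ten the difference in free energy lies within 0.8 kcal/mol of that; in 135 of the 144 ranked pairs the lower member stays the same; single reaction energies are shifted at least twice as much, 14.9 kcal/mol against 0.4 kcal/mol in the median; what is measured is the change of the kind of energy, not the error of the harmonic treatment. Held against that rule, this pair's difference changes by 0.9 kcal/mol, outside the rule's 0.8 kcal/mol; the ranking is the same both times: the 3-chlorophenyl member lies lower in electronic energy and in free energy.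

How often such an estimate holds was counted on some computed cases of the class; for further cases it may hold less often.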